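Let us begin at the reactant end of the path, class, where every bond is still as drawn. Here is the whole reaction, with labels on the reacting atoms: `C[N-:5][N+:8]#[C:7]c1ccc([N+](=O)[O-])cc1.c1coc([C:1]#[CH:9])n1>>C[n:5]1[n:8][c:7](-c2ccc([N+](=O)[O-])cc2)[c:1](-c2ncco2)[cH:9]1`. As drawn, from left to right, this step is a 1,3-dipolar cycloaddition of a nitrile imine to an alkyne.

Take the left-hand partner, `C[N-:5][N+:8]#[C:7]c1ccc([N+](=O)[O-])cc1`, and read along its chain. N5 is bonded to a methyl group and to N8, and it bears the formal negative charge. N8 bears the formal positive charge and is joined to C7 by a triple bond. C7 in turn holds a benzene ring, and you will find a nitro group on the opposite side of that ring.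

Now the other partner, `[CH:9]#[C:1]c1ncco1`. It has a five-membered ring with one oxygen and one nitrogen in it. That ring holds C1, and C1 is joined by a triple bond to C9, the end carbon with its hydrogen.

What must happen? You can read it off the drawing: two bonds form, C7-C1 and N5-C9. On the right of the arrow, `C[n:5]1[cH:9][c:1](-c2ncco2)[c:7](-c2ccc([N+](=O)[O-])cc2)[n:8]1` has a new five-membered ring with two neighbouring nitrogens. N5 still holds its methyl group, C7 its benzene ring, C1 the other ring and C9 its hydrogen, and the formal charges on N5 and N8 are gone from the drawing.

To follow the path you need two conventions. Note that here the level is B3LYP-D3(BJ)/def2-SVP in the gas phase, energies are told in electronic energy and a barrier is measured from the complex of the two partners, save where something else is named. Likewise, the bond orders are of Wiberg's kind, in the IAO basis.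

Put your eye on the pairs C7 with C1 and N5 with C9. In the calculation, 3% of the way along the stretch of the path in which the bonds change, the electronic energy at B3LYP-D3(BJ)/def2-SVP in the gas phase lies 9.8 kcal/mol above the complex of the two partners; C7-C1 measures 2.65 Å (bond order 0.06), N5-C9 measures 2.48 Å (0.10).

Where does the transition state lie? The transition state comes at 23% of the stretch of the path in which the bonds change.

How high is the barrier? The computed climb comes out as a barrier of 12.6 kcal/mol above the complex of the two partners, in electronic energy at B3LYP-D3(BJ)/def2-SVP in the gas phase. Beside it stands a barrier of 12.4 kcal/mol above the complex of the two partners, in electronic energy at ωB97M-V/def2-TZVP//B3LYP-D3(BJ)/def2-SVP in the gas phase.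

Is the transition state early or late? Early or late is judged here by the bond orders: on average the two forming bonds have come 16% of their way at the transition state (early under 40%, late over 60%), which makes it early; the place on the way, in per cent of the stretch, is a second measure.

Which of the two new bonds has come further at that saddle point? N5-C9 and C7-C1 are about equally far along at the transition state.

Look at C7-C1 and N5-C9 once more. As computed, 24% of the way along the stretch of the path in which the bonds change, the electronic energy at B3LYP-D3(BJ)/def2-SVP in the gas phase lies 12.6 kcal/mol above the complex of the two partners; C7-C1 measures 2.41 Å (bond order 0.19), N5-C9 measures 2.24 Å (0.26).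

Note that the point at 24% of that stretch is not the path's end: its energy stands 117.3 kcal/mol above the minimum at the product end of the path. The calculation gives a -104.7 kcal/mol reaction energy between the minima at the two ends of the path, in electronic energy at B3LYP-D3(BJ)/def2-SVP in the gas phase.

Do C7-C1 and N5-C9 change together, or one after the other? Along the path N5-C9 and C7-C1 change together. Along the path the bonds change in one stage. As for the place of each bond on the stretch, N5-C9 is half changed at 51% of the stretch of the path in which the bonds change, and C7-C1 is half changed at 54% of that stretch.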